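What has to happen to the bonds in `[H]/N=[CH:6]\[C:9](=N/[H])[NH:4]/[N:1]=N\C>>[H]/N=[CH:6]\[N:1]=N\C.N=[C:9]=[NH:4]`, and how high is the barrier of this step?

Let us start with the bonds. C6-N1 has to be made, C9-C6 and N4-N1 have to be broken, and N4-C9 rises to a double bond. The steps of its class are taken from two public data sets and computed anew: those in which the same pattern of bonds between the same elements forms, breaks and changes in order.

Now look at what sits on those atoms in the reactant, which is an open chain of carbon and nitrogen atoms. C6 carries one hydrogen and a double bond to an imine nitrogen, and a single bond joins it to C9. C9 carries another imine nitrogen, again with a hydrogen on it, and a single bond to N4. N4 bears one hydrogen and is joined to N1. N1 stands in a double bond to the terminal nitrogen of the chain, and that terminal nitrogen carries a methyl group. So N4, N1 and the methyl-bearing nitrogen make up a triazene unit, and C6 and C9 form a two-carbon stretch with an imine on each carbon.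

Read along the chain, N1, N4, C9 and C6 stand in a row. N4-N1 and C9-C6 lie at the two ends of that row, N4-C9 lies in its middle, and the new bond C6-N1 joins its two end atoms. At the saddle point these reacting atoms form a ring of four atoms.

Two molecules come out of the step. One holds the new bond C6-N1: C6 now bears N1 where it bore C9, and N1 keeps its double bond to the methyl-bearing nitrogen. The other is the parent carbodiimide, in which C9 now bears two double bonds to nitrogen, one of them to N4. Each hydrogen stays on the atom that carries it in the reactant.

Counted from the minimum at the reactant end of the path: electronic energies, gas phase, geometries from B3LYP-D3(BJ)/def2-SVP throughout. The barrier of this step: 76.2 kcal/mol at M06-2X/def2-TZVP; 76.3 kcal/mol at ωB97M-V/def2-TZVP; the move, +0.1 kcal/mol. That move has a median of -1.0 kcal/mol in its class (48 steps computed alike) and runs from -1.9 kcal/mol to 0.0 kcal/mol in eight of ten: this step lies over the upper end of that span. In eight of ten or more of these steps the class's median, added to the barrier at M06-2X/def2-TZVP, gave the barrier at ωB97M-V/def2-TZVP to within 1.0 kcal/mol: on a next step of the class computed alike allow for that much. On this step itself 76.2 kcal/mol with the median added gives 75.2 kcal/mol, 1.1 kcal/mol from the 76.3 kcal/mol at ωB97M-V/def2-TZVP: outside that allowance; without the median added the miss is 0.1 kcal/mol; this step is one of the 48 steps counted.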